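`[Au+:2]<-1(<-[C:5]2N(c3c(C(C)C)cccc3C(C)C)C=CN2c2c(C(C)C)cccc2C(C)C)<-[C:1](#[C:3]1c1cc(c(cc1[NH2:4])[C@H]1OC(NC1=O)=O)OC)C`

Both sides of this step keep the benzene ring with its methoxy group, the five-membered ring with its carbonyl groups, and the bond C5-Au2. Here is the step: `[Au+:2]<-1(<-[C:5]2N(c3c(C(C)C)cccc3C(C)C)C=CN2c2c(C(C)C)cccc2C(C)C)<-[C:1](#[C:3]1c1cc(c(cc1[NH2:4])[C@H]1OC(NC1=O)=O)OC)C>>[Au:2]([C:3]1=[C:1]([NH2+:4]c2cc([C@H]3OC(NC3=O)=O)c(cc12)OC)C)<-[C:5]1N(c2c(C(C)C)cccc2C(C)C)C=CN1c1c(cccc1C(C)C)C(C)C`

What sits on the metal? At the start Au2 bears a bis(diisopropylphenyl) imidazolylidene carbene. Au2 also holds the alkyne C1-C3 side-on; C1 carries a methyl group, C3 is bonded to the benzene ring, and the amino group N4 sits on the neighbouring ring carbon. What does the step do? What happens here is the closure of a five-membered ring by a neighbouring heteroatom on a gold-bound alkyne. By the drawing, C1-N4 forms, and Au2-C1 breaks. The source of both energies and geometries is a neural network potential named OrbMol v2. The system is a cation with one charge, treated without a counterion.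

The forecaster had the structures, the type of step, the method and a remark on the start, but no number. The forecaster reasoned that cationic gold, held by a strongly donating carbene, gripped the alkyne side-on and drew electrons from it, leaving C1 and C3 electrophilic, while the aryl walls of the carbene lay mostly away from the reacting edge. It took N4 for an aniline nitrogen whose electron pair was partly shared with the ring, helped a little by the methoxy group and pulled a little by the acidic heterocycle. Attack at C1 was an endo closure, and the forecaster traced the barrier mainly to strain, as the alkyne had to bend strongly inward and N4 had to cross a tight path. The methyl group on C1 seemed to support developing positive charge there at the price of slight hindrance. For the overall energy, it set a new carbon-nitrogen sigma bond, a firm gold-vinyl bond at C3 and a five-membered ring that it mistook for aromatic (N4 ends up saturated, with no lone pair to share) against an unrelieved anilinium-type charge and the loss of the well-stabilised side-on complex. The forecaster judged that balance moderately downhill, and it expected a saddle point somewhat early to central, with C1 and N4 still well apart and gold slipping toward C3.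

What did the calculation find? OrbMol v2 imitates ωB97M-V/def2-TZVPD, and a small network taught at this level on like steps corrected its electronic energies. Zero-point energy is left out of the electronic energies. The zero is the starting form, in gas-phase electronic energy. The step opens with a climb of 10.4 kcal/mol to the saddle point. One starting conformer underlies the barrier. On the barrier the forecaster offered 14.0 kcal/mol, which is 3.6 kcal/mol too high. The step ends 10.6 kcal/mol below its start. The forecast of -7.0 kcal/mol for the end minus the start turned out 3.6 kcal/mol too high.

How far has the ring closure come? C1-N4 runs from 2.31 Å at the saddle point to 1.52 Å in the second minimum. The forecast of 2.05 Å for C1-N4 at the saddle point lay 0.26 Å too short. And the hold on C1? Au2-C1 moves from 2.24 Å through 2.67 Å at the saddle to 3.04 Å. The guess for Au2-C1 at the saddle point, 2.70 Å, turned out 0.03 Å too long.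

Where does the metal go? Au2-C3 stands at 2.08 Å at the transition state, against 2.23 Å in the first minimum and 2.04 Å in the second minimum. At the saddle point the angle Au2-C3-C1 comes to 103°; it is 74° in the first minimum and 128° in the second minimum. C3-C1 stands at 1.26 Å in the transition structure, against 1.23 Å in the first minimum and 1.33 Å in the second minimum. And the carbene? Au2-C5 moves from 2.04 Å in the first minimum to 2.03 Å at the saddle point and to 2.04 Å in the second minimum. The angle C5-Au2-C3 runs from 178° in the transition state to 179° in the second minimum. The other steps of the cycle were not calculated.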